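Both channels share one reactant, `C[C:3](=[O:10])[N:4](C)[CH2:5][CH2:12][OH:6]`, with an acetyl group and a methyl group on nitrogen and a two-carbon chain that carries a hydroxyl group. Both also share one feature of their bond changes: a carbon-hydrogen bond of that chain breaks, and the acetyl carbon, labelled C3 in each drawing, takes on the hydrogen. The atoms are numbered separately for each channel, and the carbon that gives up its hydrogen differs between them.

Channel 1 as drawn is `C[C:3](=O)[N:4](C)[CH2:5]CO>>C/[N:4]=[CH:5]\CO.C[CH:3]=O`. Here H5 is bonded to C5, the chain carbon attached to N4. C3-H5 forms, C5-H5 and N4-C3 break, and C5-N4 rises to a double bond. The product side holds two molecules, `C/[N:4]=[CH:5]\CO` and `C[CH:3]=O`, and in them C3 and N4 are no longer bonded.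

Channel 2 as drawn is `CN(C[CH2:12][OH:6])[C:3](C)=[O:10]>>CN(C[CH:12]=[O:6])[CH:3](C)[OH:10]`. Here H12 is bonded to C12, the chain carbon that bears the hydroxyl oxygen O6, and O10 is the carbonyl oxygen on C3. C3-H12 and O10-H6 form, C12-H12 and O6-H6 break, C12-O6 rises to a double bond and C3-O10 drops to a single bond. The product side is one molecule, `CC(O)N(C)CC=O`, in which the nitrogen is bonded to the same three carbons as in the reactant.

Three questions are open. How far has each changing bond come at each saddle point? How high is each barrier? Which channel has the lower barrier, and what distinguishes the two transition states?

Throughout, the bond orders are of Wiberg's kind, in the IAO basis, at B3LYP-D3(BJ)/def2-SVP on the data set's geometries.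

In channel 1 the reacting atoms C3, N4, C5 and H5 form a ring of four atoms at the transition state. The optimised structure has 1.27 Å for C3-H5 and 1.52 Å for C5-H5 and 1.76 Å for N4-C3 at the transition state of channel 1. How far have these three bonds come? On average the three forming and breaking bonds stand at 60% of their change in bond order.

In channel 2 the reacting atoms C3, H12, C12, O6, H6 and O10 form a ring of six atoms at the transition state. Here the calculation finds 1.37 Å for C3-H12 and 1.21 Å for O10-H6 and 1.37 Å for C12-H12 and 1.22 Å for O6-H6 at the transition state of channel 2. And these four bonds? On average the four forming and breaking bonds stand at 49% of their change in bond order, and C3-H12, O10-H6, C12-H12 and O6-H6 are about equally far along at the transition state of channel 2.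

Now the heights of the two saddle points. What follows is electronic energy at B3LYP-D3/TZVP in the gas phase wherever nothing else is named, with each barrier counted from the reactant as the data set optimised it on its own. The energies are the RGD1 data set's own, at B3LYP-D3/TZVP; the set assigned each saddle point to its reaction with a trained classifier and reports no path followed from any of them at a DFT level; bond orders and charges are ours, at B3LYP-D3(BJ)/def2-SVP on the data set's geometries. Across the fork, from channel 1 to channel 2 the barrier in electronic energy at B3LYP-D3/TZVP in the gas phase (above the reactant as the data set optimised it on its own) goes down by 27.1 kcal/mol, from 86.5 kcal/mol to 59.4 kcal/mol. Channel 2 has the lower barrier of the two channels told here.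

What of the two product sides? The reaction energy in electronic energy at B3LYP-D3/TZVP in the gas phase (between the molecules of the two sides, each as the data set optimised it on its own) on channel 1, 38.8 kcal/mol, is higher than that on channel 2, 22.0 kcal/mol.

The remaining question is what sets the two transition states apart. Does either saddle point stand nearer one side of the reaction? The transition state is central in both channels. How evenly do the changing bonds stand in each? The synchronicity at the transition state of channel 2, 0.98, is larger than that at the transition state of channel 1, 0.92. Inside channel 1 the bonds can be taken one by one. At H5, C3-H5 at the transition state of channel 1, 1.27 Å, is shorter than C5-H5, 1.52 Å. And of the two bonds that break in channel 1, which has come further? At the transition state of channel 1, N4-C3 is less advanced than C5-H5.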